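`C=C[C:1]#[N+:7][O-:6].c1csc([CH:8]=[O:2])c1`

The ring in which the bonds change has five atoms, C1, N7, O6, C8 and O2, and it comes from this step: `C=C[C:1]#[N+:7][O-:6].c1csc([CH:8]=[O:2])c1>>C=C[C:1]1=[N:7][O:6][C@@H:8](c2cccs2)[O:2]1`. The step drawn here, read from left to right, is a 1,3-dipolar cycloaddition of a nitrile oxide to a carbonyl group.

On the left stand two small molecules. In `C=C[C:1]#[N+:7][O-:6]` a vinyl group is attached to C1, and C1 is triply bonded to a positive N7 that carries a negative O6. In `[O:2]=[CH:8]c1cccs1` a thiophene ring carries the aldehyde carbon C8, which is double-bonded to O2. The product `C=C[C:1]1=[N:7][O:6][C@@H:8](c2cccs2)[O:2]1` can be read by walking round its ring: C1 is joined to O2, O2 to C8, C8 to O6, O6 to N7, and N7 back to C1. Two bonds form, C1-O2 and O6-C8. O2-C8 drops to a single bond, and C1-N7 is drawn double on the right where it was triple on the left. The vinyl group and the thiophene ring stay outside the new ring, and the charges drawn on N7 and O6 are gone.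

That much I can read from the drawing. What I want from the calculation is the height of the pass between the two ends. How high is it? From which starting point is it counted? And how much does the figure move when the method changes while the geometries stay put?

Before any figure, the terms: unless the sentence names something else, read every energy as electronic energy at ωB97M-V/def2-TZVP on geometries from B3LYP-D3(BJ)/def2-SVP in the gas phase and every barrier as measured from the separated molecules. For this cycloaddition the calculation finds a barrier that comes to 12.2 kcal/mol above the separated molecules, in electronic energy at ωB97M-V/def2-TZVP//B3LYP-D3(BJ)/def2-SVP in the gas phase.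

Now the starting point. Two partners can be counted from the separated molecules or from the complex that they form. That complex is a starting point of its own, and the same saddle point then carries a barrier that comes to 19.0 kcal/mol above the complex of the two partners, in electronic energy at ωB97M-V/def2-TZVP//B3LYP-D3(BJ)/def2-SVP in the gas phase. Counted from the complex of the two partners the barrier in electronic energy at B3LYP-D3(BJ)/def2-SVP in the gas phase is 9.2 kcal/mol higher than counted from the separated molecules. One caution: in a basis of this size each partner borrows the other's basis functions once the two are close, which lowers the complex and the transition state by a few kcal/mol against the separated molecules (basis-set superposition).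

Next, the method. I keep the structures fixed and change only the energy calculation done on them. With the saddle point and the minima on both sides kept as optimised at B3LYP-D3(BJ)/def2-SVP, the barrier in electronic energy above the separated molecules in the gas phase comes to 9.1 kcal/mol at B3LYP-D3(BJ)/def2-SVP, 14.1 kcal/mol at B3LYP/6-31G(d), 14.3 kcal/mol at M06-2X/6-311+G(d,p), 11.7 kcal/mol at PBE0-D3(BJ)/def2-TZVP and 12.2 kcal/mol at ωB97M-V/def2-TZVP. Three of these can be set against the method of the geometries, one at a time. Taking them in turn, from B3LYP-D3(BJ)/def2-SVP to B3LYP/6-31G(d)//B3LYP-D3(BJ)/def2-SVP the barrier, counted from the separated molecules, rises by 5.0 kcal/mol; both barriers are in electronic energy in the gas phase. Next, from B3LYP-D3(BJ)/def2-SVP to M06-2X/6-311+G(d,p)//B3LYP-D3(BJ)/def2-SVP the barrier, counted from the separated molecules, rises by 5.2 kcal/mol; both barriers are in electronic energy in the gas phase. Then, from B3LYP-D3(BJ)/def2-SVP to PBE0-D3(BJ)/def2-TZVP//B3LYP-D3(BJ)/def2-SVP the barrier, counted from the separated molecules, rises by 2.6 kcal/mol; both barriers are in electronic energy in the gas phase.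

What remains is where the step leads. The path ends with a reaction energy of -30.0 kcal/mol between the minima at the two ends of the path, in electronic energy at ωB97M-V/def2-TZVP//B3LYP-D3(BJ)/def2-SVP in the gas phase. The path also gives a reaction energy of -18.4 kcal/mol between the minima at the two ends of the path, in electronic energy at B3LYP-D3(BJ)/def2-SVP in the gas phase.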